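Four bonds have to change in `C[C:2]1=[CH:12][CH2:13][CH2:6][CH:9]=[C:5]1c1ccncc1.Cl[C:7]#[CH:3]>>C[c:2]1[cH:12][cH:13][cH:6][cH:9][c:5]1-c1ccncc1.Cl[CH:7]=[CH2:3]`: H13-C3 and H6-C7 form, while H13-C13 and C6-H6 break. The step drawn here, read from left to right, is a transfer of two hydrogens from a cyclohexadiene to an alkyne, drawn as one step. Partner A is `C[C:2]1=[CH:12][CH2:13][CH2:6][CH:9]=[C:5]1c1ccncc1`, which bears C2, C5, C6, H13, C9, H6, C12 and C13, and partner B is `[CH:3]#[C:7]Cl`, which bears C3 and C7.

What sits on the reacting atoms? C13 and C6 are neighbouring carbons of a six-membered ring, each carrying two hydrogens as drawn, and the same ring has a methyl group on C2 and a pyridine ring on C5. C3 and C7 are the two ends of the triple bond, and chlorine sits on C7. H13 has to travel from C13 to C3, and H6 from C6 to C7. Do these two journeys belong to one event, how far has each come at the saddle point, and what does the passage cost?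

Is there any resting place on the way? The path runs in one stage. Talk of progress needs a yardstick: the bond orders are of Wiberg's kind, in the IAO basis and the charges are IAO charges, at B3LYP-D3(BJ)/def2-SVP. Do the bonds move in pairs? Along the path C6-H6 and H13-C13 change together, and along the path H6-C7 and H13-C3 change together.

Now the geometry. The ring starts with H13-C13 measuring 1.10 Å at the reactant end of the path and C6-H6 measuring 1.11 Å. The optimised saddle point has 1.57 Å for H13-C3 and 1.52 Å for H6-C7 and 1.23 Å for H13-C13 and 1.24 Å for C6-H6 at the transition state. What do those distances amount to as progress? H13-C13 and C6-H6 are about equally far along at the transition state, and at the transition state, C6-H6 and H6-C7 are about equally far along. On average the four forming and breaking bonds stand at 31% of their change in bond order at the transition state, and the saddle point is early.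

The skeleton has to be checked too. C3-C7 drops to a double bond, and C13-C6 gains double-bond character. The saddle point carries a bond order of 2.40 for C3-C7 at the transition state and a bond order of 1.09 for C13-C6.

Which partner gives up electrons on the way there? Partner A has given up 0.14 e of charge at the transition state, and partner B has taken up 0.14 e of charge at the transition state.

How high is the pass? For energies, the level is ωB97M-V/def2-TZVP//B3LYP-D3(BJ)/def2-SVP in the gas phase, the energies are given in electronic energy and a barrier is counted from the complex of the two partners, unless something else is named. The calculation arrives at a barrier of 36.7 kcal/mol at ωB97M-V/def2-TZVP//B3LYP-D3(BJ)/def2-SVP in the gas phase, in electronic energy, above the complex of the two partners.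

What does it cost to bend each partner into shape? The electronic distortion energy of partner B at B3LYP-D3(BJ)/def2-SVP in the gas phase, 15.2 kcal/mol, is smaller than that of partner A, 21.1 kcal/mol. Against those costs stands an electronic interaction energy of -13.9 kcal/mol between the two distorted partners at the transition state at B3LYP-D3(BJ)/def2-SVP in the gas phase.

Where does the step end? It ends at a -58.6 kcal/mol reaction energy at ωB97M-V/def2-TZVP//B3LYP-D3(BJ)/def2-SVP in the gas phase, in electronic energy, between the minima at the two ends of the path.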